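`C[C@H]1C[C@:9]2(C)[N:3]=[CH:6][C@H:4]1[N:8]=[N:7]2>>C[C@H]1C[C:9](C)=[N:3][CH:6]=[CH:4]1.[N:8]#[N:7]`

`C[Se][C@H]1C[C@:9]2(C)[N:3]=[CH:6][C@H:4]1[N:8]=[N:7]2>>C[Se][C@H]1C[C:9](C)=[N:3][CH:6]=[CH:4]1.[N:8]#[N:7]`

Taken from left to right as drawn, each of the two reactions is a retro-Diels-Alder loss of dinitrogen from the bridged adduct of an azine and an alkene or allene.

In the methyl member and the methylseleno member alike, the left-hand side is one bicyclic molecule with C9 and C4 as its bridgeheads. Three bridges of two atoms each join them: N7-N8, C6-N3, and a pair of unlabelled carbons, namely a methylene carbon bonded to C9 and a ring carbon bonded to C4 that carries one substituent. The right-hand side of each reaction holds two molecules: dinitrogen, made up of N7 and N8, and a six-membered ring of C9, N3, C6, C4 and the two unlabelled carbons. C9-N7 and N8-C4 break. C9-N3 rises to a double bond, C4-C6 rises to a double bond, and C6-N3 drops to a single bond. N7-N8, a double bond on the left-hand side, is a triple bond on the right-hand side. The one changed group is the substituent on the unlabelled ring carbon: a methyl group in the methyl member, a methylseleno group in the methylseleno member. On the left-hand side that carbon is bonded to C4, which places the group next to an atom whose bonds change. On the right-hand side the carbon is still bonded to C4, now an end of the C4-C6 double bond, and the methylene carbon stands between it and C9.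

Structures are not part of the comparison: reactants and products are the gas-phase ones in both media; either member's reaction energy is a difference between the separate, relaxed molecules of the two sides: right-hand side less left-hand side; two reaction energies within 1.0 kcal/mol of each other are too close to call; otherwise the more negative one is named as the lower; the reaction energies compared are electronic ones, from the single level B3LYP-D3(BJ)/def2-SVP.

The reaction energies in the gas phase are -31.9 kcal/mol (the methyl member) and -35.9 kcal/mol (the methylseleno member), so that the methylseleno member lies 4.0 kcal/mol lower.

For the reaction energy in a conductor-like polarizable continuum model of acetonitrile the calculation returns -29.4 kcal/mol for the methyl member and -33.9 kcal/mol for the methylseleno member; the methylseleno member's reaction energy is the lower of the two, by 4.5 kcal/mol.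

Run the methylseleno member's reaction forwards and the methyl member's backwards, on paper: the energy of that exchange is the methylseleno member's reaction energy less the methyl member's.

Putting the conductor-like model of acetonitrile in place of the gas phase shifts the methyl member's reaction energy by +2.5 kcal/mol and the methylseleno member's by +2.0 kcal/mol; that takes the difference from -4.0 kcal/mol to -4.5 kcal/mol: a change of 0.5 kcal/mol.

The count for this class covers 416 pairs built from 385 reactions: the median sizes are 2.4 kcal/mol for the shift of a reaction energy and 0.3 kcal/mol for the change of a difference; in eight pairs out of ten the change stays at 0.7 kcal/mol or less; for the 191 pairs that can be ranked in the gas phase, the ranking in the conductor-like model of acetonitrile is the same in 157, reversed in none and too close to call in 34; this pair is one of the pairs counted for the class.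

In the case of one more pair from this class, no correction is applied: the difference in the gas phase is taken over in the conductor-like model of acetonitrile, and eight times out of ten that misses by 0.7 kcal/mol or less; the lower member stays the lower in 157 of 191 pairs that can be ranked; a difference changes by 0.3 kcal/mol in the median, a reaction energy on its own shifts by 2.4 kcal/mol: at least twice as much; whether the continuum model is right in itself, these counts do not say.

This pair's own difference changes by 0.5 kcal/mol between the two settings, within the rule's 0.7 kcal/mol; in the gas phase as in the conductor-like model of acetonitrile, the lower reaction energy belongs to the methylseleno member.

How often such an estimate holds was counted on some computed cases of the class; for further cases it may hold less often.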